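Start with the drawn step, `COC(=O)Cc1cc[c:9]([O:3]/[CH:2]=[N:4]/C)nc1>>COC(=O)Cc1cc[c:9]([N:4](C)[CH:2]=[O:3])nc1`. C9 is a carbon of a pyridine ring, and the ring nitrogen stands right next to it. O3 joins C9 to C2, a carbon with one hydrogen, and C2 is double-bonded to N4, which carries a methyl group. At the ring position opposite C9 hangs a methylene that leads to a methyl ester. As drawn, C9-N4 forms and C9-O3 breaks. C2-N4 drops to a single bond, and O3-C2 rises to a double bond.

As drawn, from left to right, this step is a Chapman rearrangement.

The forecaster pictured N4 attacking C9 as the bond from C9 to O3 lengthened. It reasoned that C9 would have to pass through a tetrahedral-like arrangement, with the attack coming from an awkward angle. The forecaster thought that the ring nitrogen next to C9 would absorb negative charge and ease the climb. The forecaster judged that the ester-bearing methylene would contribute only marginally. The forecaster assumed that the methyl on N4 would make that nitrogen a slightly better nucleophile. The forecaster concluded that the barrier should sit below that of an unactivated aryl case. The forecaster reasoned that a carbonyl with a nitrogen lone pair beside it would be much more stable than the starting arrangement. It expected the step to release energy.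

How high is the climb? Energies are given in electronic energy at ωB97M-V/def2-TZVP//B3LYP-D3(BJ)/def2-SVP in the gas phase and a barrier is counted from the reactant at its lowest located minimum, unless something else is named. The calculation finds a barrier of 42.2 kcal/mol above the reactant at its lowest located minimum, in electronic energy at ωB97M-V/def2-TZVP//B3LYP-D3(BJ)/def2-SVP in the gas phase. The blind forecast of 31.0 kcal/mol for the barrier in electronic energy above the reactant at its lowest located minimum at ωB97M-V/def2-TZVP//B3LYP-D3(BJ)/def2-SVP in the gas phase lies 11.2 kcal/mol under the calculated value.

The same saddle point can be quoted in other kinds of energy. Zero-point energy is the vibrational energy that a molecule keeps even in its very lowest state. With zero-point energy included, the saddle point has a barrier of 40.8 kcal/mol above the reactant at its lowest located minimum, in electronic energy with zero-point energy at ωB97M-V/def2-TZVP//B3LYP-D3(BJ)/def2-SVP in the gas phase. Enthalpy brings a barrier of 40.6 kcal/mol above the reactant at its lowest located minimum, in enthalpy at ωB97M-V/def2-TZVP//B3LYP-D3(BJ)/def2-SVP in the gas phase. Free energy enters next, with a barrier of 41.5 kcal/mol above the reactant at its lowest located minimum, in free energy (harmonic, 1 atm) at ωB97M-V/def2-TZVP//B3LYP-D3(BJ)/def2-SVP in the gas phase. Its twin on the other standard state is a barrier of 41.5 kcal/mol above the reactant at its lowest located minimum, in free energy (harmonic, 1 M) at ωB97M-V/def2-TZVP//B3LYP-D3(BJ)/def2-SVP in the gas phase. The low-mode treatment yields a barrier of 41.1 kcal/mol above the reactant at its lowest located minimum, in free energy (low modes after Grimme, 1 atm) at ωB97M-V/def2-TZVP//B3LYP-D3(BJ)/def2-SVP in the gas phase. On the other standard state, that treatment yields a barrier of 41.1 kcal/mol above the reactant at its lowest located minimum, in free energy (low modes after Grimme, 1 M) at ωB97M-V/def2-TZVP//B3LYP-D3(BJ)/def2-SVP in the gas phase.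

Where does the step lead? The path has a reaction energy that comes to -21.6 kcal/mol between the minima at the two ends of the path, in electronic energy at ωB97M-V/def2-TZVP//B3LYP-D3(BJ)/def2-SVP in the gas phase. It also carries a reaction energy that comes to -23.8 kcal/mol between the minima at the two ends of the path, in electronic energy at B3LYP-D3(BJ)/def2-SVP in the gas phase. The step closes with a reaction energy that comes to -19.0 kcal/mol between the reactant and the product, each at its lowest located minimum, in electronic energy at ωB97M-V/def2-TZVP//B3LYP-D3(BJ)/def2-SVP in the gas phase. The blind forecast of -17.0 kcal/mol for the reaction energy in electronic energy between the reactant and the product, each at its lowest located minimum at ωB97M-V/def2-TZVP//B3LYP-D3(BJ)/def2-SVP in the gas phase lies 2.0 kcal/mol over the calculated value and counts as a hit.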